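Look at the reactant with me, `[H]/N=[CH:1]/[N:3]([C-:5]=C)/[N:7]=[O+]/[H]`, and read it as drawn. N3 is the hub: it is bonded to C1, to C5 and to N7. What sits on each of these? C1 is the carbon of an imine group and carries a hydrogen. C5 bears the formal negative charge and is doubly bonded to a terminal methylene group. N7 is doubly bonded to an oxygen that carries a hydrogen and the formal positive charge.

Now the product, `[H]/N=[CH:1]/[C:5](=C)/[N:3]=[N:7]\O`. Where has C1 gone? It is bonded to C5. The bond C5-C1 forms and the bond C1-N3 breaks, so the imine carbon has moved from the nitrogen to the neighbouring carbon. N3 keeps C5 and N7. As drawn, N7-N3 rises to a double bond, the oxygen becomes a plain hydroxyl group, and both formal charges are gone.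

The saddle point of this shift and the minima on both sides of it were optimised at B3LYP-D3(BJ)/def2-SVP in the gas phase; the other levels are single points on those structures. Here is what you need to ask. How high is the barrier, and how far does the number depend on the level that is named with it?

One convention before any number: energies are given in electronic energy at B3LYP-D3(BJ)/def2-SVP in the gas phase, unless something else is named, and a barrier is counted from the minimum at the reactant end of the path.

Take the shifts to begin with, one level at a time. What does the step to the next level do? The calculation finds that going from B3LYP-D3(BJ)/def2-SVP to M06-2X/def2-TZVP//B3LYP-D3(BJ)/def2-SVP, in electronic energy in the gas phase, lowers the barrier, counted from the minimum at the reactant end of the path, by 1.3 kcal/mol. And the remaining level? Here going from B3LYP-D3(BJ)/def2-SVP to ωB97M-V/def2-TZVP//B3LYP-D3(BJ)/def2-SVP, in electronic energy in the gas phase, moves the barrier, counted from the minimum at the reactant end of the path, by 0.4 kcal/mol, which counts as about the same.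

Now you can take in the barriers themselves, in the same order of levels: with the saddle point and the minima on both sides kept as optimised at B3LYP-D3(BJ)/def2-SVP, the barrier in electronic energy above the minimum at the reactant end of the path in the gas phase comes to 28.1 kcal/mol at B3LYP-D3(BJ)/def2-SVP, 26.9 kcal/mol at M06-2X/def2-TZVP and 27.7 kcal/mol at ωB97M-V/def2-TZVP.

What about the energy between the two ends of the path? At the geometry's own level the migration comes with a reaction energy of -49.2 kcal/mol in electronic energy between the minima at the two ends of the path at B3LYP-D3(BJ)/def2-SVP in the gas phase. The next level gives a reaction energy of -53.7 kcal/mol in electronic energy between the minima at the two ends of the path at M06-2X/def2-TZVP//B3LYP-D3(BJ)/def2-SVP in the gas phase. For the remaining level the computed value is a reaction energy of -55.4 kcal/mol in electronic energy between the minima at the two ends of the path at ωB97M-V/def2-TZVP//B3LYP-D3(BJ)/def2-SVP in the gas phase.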